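Which bonds have to be made and broken in `CO/[CH:6]=[CH:4]/[CH:2]=[CH2:5].C1CC1[CH:9]=[S:8]>>CO[C@H:6]1[CH:4]=[CH:2][CH2:5][C@H:9](C2CC2)[S:8]1`, what is each molecule on the two sides, and what does the calculation give for this step and for a further step of its class?

As drawn, from left to right, this step is a hetero-Diels-Alder reaction of a diene with a thiocarbonyl compound.

C5-C9 and C6-S8 are the two bonds to make. C5-C9 joins the methylene end of the diene to the thiocarbonyl carbon, and C6-S8 joins the other end of the diene to sulfur. No bond is broken outright; what is lost is double-bond character. C9-S8 drops to a single bond, C5-C2 drops to a single bond and C4-C6 drops to a single bond, while C2-C4 rises to a double bond.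

On the left stand two molecules. One is an open-chain diene of four carbons, C6, C4, C2 and C5, with a methoxy group on C6. The other is a thiocarbonyl compound whose carbon C9 carries one hydrogen and a cyclopropyl group. On the right stands one molecule, a ring of six atoms made up of S8 and five carbons. In it C6 is bonded to sulfur, the methoxy oxygen, C4 and one hydrogen, and C9 to sulfur, C5, the cyclopropyl group and one hydrogen. Both C6 and C9 are stereocentres as drawn.

Each reaction energy is taken between the separate, relaxed molecules of the two sides; both levels are run on one set of geometries, from B3LYP-D3(BJ)/def2-SVP; the energies are electronic, in the gas phase.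

This step's reaction energy reads -34.6 kcal/mol at B3LYP-D3(BJ)/def2-SVP and -38.0 kcal/mol at ωB97M-V/def2-TZVP: a shift of -3.4 kcal/mol.

For this class (160 counted steps), the median shift is -3.8 kcal/mol, with eight of ten between -5.9 kcal/mol and -1.6 kcal/mol; not among those counted, this step lies inside that span.

As to a further step of the class, take 3.8 kcal/mol off the value at B3LYP-D3(BJ)/def2-SVP, and the result estimates that step's reaction energy at ωB97M-V/def2-TZVP, allowing 2.2 kcal/mol, that span's farthest reach from its median; it is the shift's spread that the margin measures: how near either level comes to the true value is another matter; a margin of more than half the median (2.2 kcal/mol on 3.8 kcal/mol) leaves the sign of the shift settled in eight cases of ten and its size open between -5.9 kcal/mol and -1.6 kcal/mol: what carries over is which way, not how far.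

Applied to this step, the rule turns -34.6 kcal/mol into -38.4 kcal/mol (less 3.8 kcal/mol); the calculation at ωB97M-V/def2-TZVP has -38.0 kcal/mol; the difference, 0.4 kcal/mol, is inside the margin; taken over unchanged, the value at B3LYP-D3(BJ)/def2-SVP would lie 3.4 kcal/mol from the one at ωB97M-V/def2-TZVP.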